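The bonds that have to break in `CCC(=O)[C:5]1=[C:9](OC)[CH2:4][N:3]=[N:8][CH2:1]1>>CCC(=O)[C:5]([C:9](OC)=[CH2:4])=[CH2:1].[N:3]#[N:8]` are C4-N3 and C1-N8; what has to be made is one extra bond in each of C4-C9, C5-C1 and N8-N3, while C9-C5 drops to a single bond. The step drawn here, read from left to right, is a retro-Diels-Alder loss of dinitrogen from a 3,6-dihydropyridazine to a diene.

The reactant is a six-membered ring of four carbons and two nitrogens, running C1, C5, C9, C4, N3, N8 and back to C1. As drawn it holds two double bonds: C9-C5 between two carbons and N8-N3 between the two nitrogens. C1 and C4 are the methylene carbons of the ring, each with two hydrogens, and each carries one ring nitrogen: C1 bears N8 and C4 bears N3. C5 is the ring carbon next to C1, and it carries a propanoyl group, joined through the carbonyl carbon, with an ethyl group on the other side of the carbonyl. C9 is the ring carbon next to C4, and it carries a methoxy group, joined through oxygen. These two substituents stand on neighbouring ring carbons, at the two ends of the carbon-carbon double bond. Neither nitrogen carries a substituent. The bonds within the propanoyl and methoxy groups stay as drawn on both sides of the reaction.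

With C4-N3 and C1-N8 broken, the ring is gone and the two nitrogens leave as one molecule, dinitrogen, held by a triple bond. What remains is an open-chain diene: C4-C9 and C5-C1 are its two new double bonds, each ending in a methylene group, joined through the single bond C9-C5. C9 bears the methoxy group and C5 the propanoyl group.

On geometries from B3LYP-D3(BJ)/def2-SVP throughout: electronic energies in the gas phase, with barriers from the reactant at its lowest located minimum. At B3LYP/def2-SVP this step's barrier is 12.5 kcal/mol, at B3LYP-D3(BJ)/def2-SVP 11.4 kcal/mol: a move by -1.1 kcal/mol. That move has a median of -0.2 kcal/mol in its class (326 steps computed alike) and runs from -0.8 kcal/mol to +0.4 kcal/mol in eight of ten: this step lies under the lower end of that span. A small median move, -0.2 kcal/mol: on a next step of this class computed alike allow for 0.6 kcal/mol around the barrier at B3LYP/def2-SVP with the median added: so near the sum came to the barrier at B3LYP-D3(BJ)/def2-SVP in eight of ten or more of these steps. This step's own sum, 12.3 kcal/mol, misses its barrier at B3LYP-D3(BJ)/def2-SVP by 0.9 kcal/mol: more than the allowance.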